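The forecaster had the two drawn molecules, the list of bonds that change, and the method in hand; it had no energy, no length and no charge from the calculation. What the drawings say is plain enough. To name the two, partner A is `C[CH:5]=O`, which bears C5 and H5, and partner B is `C=[C:4](C)[NH2:9]`, which bears C4 and N9. The whole step is `C[CH:5]=O.C=[C:4](C)[NH2:9]>>C=[C:4](C)[C:5](C)=O.[NH3:9]`. The bond C4-C5 forms and the bond N9-H5 forms, while C5-H5 breaks and C4-N9 breaks. The products are the enone `C=[C:4](C)[C:5](C)=O` and ammonia, `N`. The four reacting atoms close a ring of four atoms at the transition state, and H5 has to cross it from carbon to nitrogen.

From these drawings the forecaster reasoned that nothing in either molecule would help such an exchange. It thought that the carbon of the aminoalkene able to attack would be the terminal methylene carbon, and that C4 would be the poorer end of the double bond. The forecaster pictured H5 leaving the aldehyde carbon as a formal hydride, and it expected an awkward landing on a nitrogen that would be letting go of its own carbon at the same moment. A ring this small, the forecaster argued, should offer no cyclic delocalisation to soften the exchange. The methyl groups were expected to change nothing of weight. On that reasoning a very high barrier was expected. For the geometry, the forecaster expected C4-N9 to be stretched a good way toward breaking, and it expected N9-H5 to be still clearly longer than a finished bond of its kind. The forecaster judged the overall conversion to be close to thermoneutral, so it expected a transition state in the middle of the path.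

Now to the optimised saddle point, starting with the nitrogen. The bond from nitrogen to its carbon begins with C4-N9 at 1.39 Å at the reactant end of the path, and the saddle point has C4-N9 at 1.51 Å at the transition state. The forecast of 1.95 Å for C4-N9 was 0.44 Å too long. The other bond at nitrogen is the one to the travelling hydrogen. Here the structure shows N9-H5 at 1.07 Å, to be set beside N9-H5 at 1.02 Å at the product end of the path. On this distance, the blind forecast of 1.35 Å for N9-H5 at the transition state was 0.28 Å too long. The aldehyde side of the ring completes the geometry: the calculation has C5-H5 at 2.00 Å and C4-C5 at 2.28 Å.

Lengths alone do not tell how much bonding is left, and a word on terms is needed: by bond order is meant the Wiberg bond order in the IAO basis, by charge the IAO charge. For the hydrogen's two bonds, C5-H5 stands at 87% of its change in bond order at the transition state, and N9-H5 stands at 77% of its change in bond order. For the two bonds at C4, C4-C5 stands at 27% of its change in bond order, and C4-N9 stands at 22% of its change in bond order. Over the whole ring, the four forming and breaking bonds have made 53% of their change in bond order on average. As to where the saddle point lies on the path, the blind forecast that the transition state would be central holds: the transition state is central. The motion across the top is a single imaginary frequency of 572i cm-1, and within it C5-H5 makes up 87% of the stretching of the four forming and breaking bonds in the imaginary mode.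

What does this cost? A convention comes ahead of any energy: barriers are counted from the complex of the two partners; unless something else is named they are given in electronic energy, in the gas phase, at B3LYP-D3(BJ)/def2-SVP. Splitting the cost between the two molecules, the 69.7 kcal/mol of electronic energy to distort partner A, the 18.6 kcal/mol of electronic energy to distort partner B and the electronic interaction energy of -17.5 kcal/mol between them add up to the barrier of 70.8 kcal/mol in electronic energy above the separated molecules at B3LYP-D3(BJ)/def2-SVP in the gas phase. The end points of the path are linked by a reaction energy of -5.9 kcal/mol in electronic energy between the minima at the two ends of the path at B3LYP-D3(BJ)/def2-SVP in the gas phase. At this level and between these minima, the conversion lies further downhill than the forecaster's guess of close to thermoneutral. Counted from the complex, the climb is a 77.0 kcal/mol barrier in electronic energy above the complex of the two partners at B3LYP-D3(BJ)/def2-SVP in the gas phase. Keep basis-set superposition in mind: with a double-zeta basis, partners that sit close use each other's basis functions, so the complex and the saddle point both come out a few kcal/mol too low relative to the separated molecules. For the height of the climb, the blind forecast of 58.0 kcal/mol for the barrier in electronic energy above the complex of the two partners at B3LYP-D3(BJ)/def2-SVP in the gas phase was 19.0 kcal/mol too low.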